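`O=[C:7]1CC[N:4]=[CH:1][NH:9]1`

Look at the ring of atoms in which the bonds change: at the saddle point the reacting atoms C7, N4, C1 and N9 form a ring of four. Where do they sit in the starting material? Take `O=[C:7]1CC[N:4]=[CH:1][NH:9]1`. It is a six-membered ring in which the carbonyl carbon C7 is bonded to N9, N9 carries a hydrogen and is bonded to C1, and C1 is drawn with a double bond to N4. Two methylene groups link N4 back to C7.

Now take the other end, `[H]/[N:9]=[CH:1]/[N:4]1CC[C:7]1=O`. What has to happen? C7-N4 forms and N9-C7 breaks, so the carbonyl carbon is handed from one nitrogen to the other. N9-C1 rises to a double bond, and C1-N4 drops to a single bond. You are left with a four-membered ring made of N4, the two methylene groups and C7, with the imine arm of C1 and N9 hanging on N4.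

So much you can read from the drawings. What they leave open is the cost. How high is the barrier for this hand-over? What does the product end cost against the reactant end? And how far does each answer depend on the level at which you ask?

A word on conventions before any energy: the level is B3LYP-D3(BJ)/def2-SVP in the gas phase and the energies are given in electronic energy, unless something else is named; a barrier is counted from the minimum at the reactant end of the path. The saddle point and the minima on both sides were optimised there, and every other level you are about to meet is a single point on those geometries.

Start at home. For the climb the calculation finds a barrier of 73.2 kcal/mol in electronic energy above the minimum at the reactant end of the path at B3LYP-D3(BJ)/def2-SVP in the gas phase. Across the step you get a reaction energy in electronic energy between the minima at the two ends of the path at B3LYP-D3(BJ)/def2-SVP in the gas phase that comes to 24.6 kcal/mol.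

Next, the level whose name stands closest. Here you meet a barrier of 72.7 kcal/mol in electronic energy above the minimum at the reactant end of the path at B3LYP/def2-SVP//B3LYP-D3(BJ)/def2-SVP in the gas phase. As for the shift, set against B3LYP-D3(BJ)/def2-SVP, B3LYP/def2-SVP//B3LYP-D3(BJ)/def2-SVP moves the barrier, counted from the minimum at the reactant end of the path, by 0.5 kcal/mol, which counts as about the same, both in electronic energy in the gas phase. From end to end this level has a reaction energy in electronic energy between the minima at the two ends of the path at B3LYP/def2-SVP//B3LYP-D3(BJ)/def2-SVP in the gas phase that comes to 23.4 kcal/mol.

What about the third name? The single points yield a barrier of 73.9 kcal/mol in electronic energy above the minimum at the reactant end of the path at M06-2X/def2-TZVP//B3LYP-D3(BJ)/def2-SVP in the gas phase. Set against B3LYP-D3(BJ)/def2-SVP, M06-2X/def2-TZVP//B3LYP-D3(BJ)/def2-SVP moves the barrier, counted from the minimum at the reactant end of the path, by 0.7 kcal/mol, which counts as about the same, both in electronic energy in the gas phase. Beside it stands a reaction energy in electronic energy between the minima at the two ends of the path at M06-2X/def2-TZVP//B3LYP-D3(BJ)/def2-SVP in the gas phase that comes to 25.2 kcal/mol.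

One level is left. For the step as a whole it returns a reaction energy in electronic energy between the minima at the two ends of the path at ωB97M-V/def2-TZVP//B3LYP-D3(BJ)/def2-SVP in the gas phase that comes to 24.2 kcal/mol. The computed climb is a barrier of 71.4 kcal/mol in electronic energy above the minimum at the reactant end of the path at ωB97M-V/def2-TZVP//B3LYP-D3(BJ)/def2-SVP in the gas phase. Set against B3LYP-D3(BJ)/def2-SVP, ωB97M-V/def2-TZVP//B3LYP-D3(BJ)/def2-SVP lowers the barrier, counted from the minimum at the reactant end of the path, by 1.8 kcal/mol, both in electronic energy in the gas phase.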